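`C[C:2]1=[C:4](c2ccccc2F)[CH2:8]C[CH2:5]1`

Notes to self, structure first. The reactant has a five-membered carbon ring with one double bond in it. That double bond joins C2 and C4. C2 carries a methyl group and C4 carries a fluorophenyl group, with the fluorine in the ortho position. C5 is the ring methylene next to C2, C8 is the ring methylene next to C4, and one further methylene links C5 and C8. H5 sits on C5 and H8 sits on C8.

The step as drawn: `C[C:2]1=[C:4](c2ccccc2F)[CH2:8]C[CH2:5]1>>C[C:2]1=[CH:5]C[CH:8]=[C:4]1c1ccccc1F.[H][H]`.

The step drawn here, read from left to right, is a loss of dihydrogen from a five-membered ring (a 1,4-elimination across the ring).

So H8-C8 and C5-H5 break and H8-H5 forms. In the ring, C4-C2 drops to a single bond, while C8-C4 and C2-C5 rise to double bonds.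

The forecaster reasoned that both carbon-hydrogen bonds would be strong and would need to stretch before the new hydrogen-hydrogen bond gained strength. It reasoned that this stretching would fix the height of the barrier. The forecaster expected C5-H5 to change before H8-H5, because the hydrogen-hydrogen bond should form comparatively late. The forecaster argued that a reaction going uphill would have a late transition state, with the hydrogens already close to each other. The forecaster expected one continuous stage through a single transition state, with no intermediate.

Now the calculation. For the energies below, unless something else is named, barriers are counted from the minimum at the reactant end of the path and given in electronic energy, in the gas phase, at B3LYP-D3(BJ)/def2-SVP. For the bonds, by bond order is meant the Wiberg bond order in the IAO basis.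

Watch H8-H5, H8-C8 and C5-H5 on the way up. 8% into the stretch of the path in which the bonds change, the electronic energy at B3LYP-D3(BJ)/def2-SVP in the gas phase stands at 32.2 kcal/mol above the minimum at the reactant end of the path; H8-H5 is 1.50 Å long (bond order 0.06), H8-C8 is 1.22 Å long (0.85), C5-H5 is 1.25 Å long (0.83).

How do the two carbon-hydrogen bonds move relative to each other? Along the path C5-H5 and H8-C8 change together.

Which changes sooner, C5-H5 or H8-H5? The blind forecast that C5-H5 would change before H8-H5 along the path stays open: the calculation does not settle it.

Where on the path does the transition state lie? 42% of the stretch of the path in which the bonds change lies before the transition state. Compare C5-H5 and H8-C8 at that point. At the transition state, C5-H5 and H8-C8 are about equally far along. On its position between the two ends, the blind forecast that the transition state would be late does not hold: early or late is judged here by the bond orders: on average the three forming and breaking bonds have come 55% of their way at the transition state (early under 40%, late over 60%), which makes it central; the place on the way, in per cent of the stretch, is a second measure.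

How high is it? The climb comes out as a barrier of 65.3 kcal/mol above the minimum at the reactant end of the path, in electronic energy at ωB97M-V/def2-TZVP//B3LYP-D3(BJ)/def2-SVP in the gas phase. The profile itself has a barrier of 61.3 kcal/mol above the minimum at the reactant end of the path, in electronic energy at B3LYP-D3(BJ)/def2-SVP in the gas phase. The blind forecast of 71.0 kcal/mol for the barrier in electronic energy above the minimum at the reactant end of the path at B3LYP-D3(BJ)/def2-SVP in the gas phase proved 9.7 kcal/mol too high.

On the shape of the profile, the blind forecast that the path would run in one stage holds: the path has a single stage.

Now H8-H5, H8-C8 and C5-H5 again. 99% into the stretch of the path in which the bonds change, the electronic energy at B3LYP-D3(BJ)/def2-SVP in the gas phase stands at 43.9 kcal/mol above the minimum at the reactant end of the path; H8-H5 is 0.77 Å long (bond order 0.93), H8-C8 is 2.15 Å long (0.04), C5-H5 is 2.18 Å long (0.04). The path goes on beyond the point at 99% of that stretch: the energy there is still 11.6 kcal/mol above the minimum at the product end of the path. The step carries a 32.3 kcal/mol reaction energy between the minima at the two ends of the path, in electronic energy at B3LYP-D3(BJ)/def2-SVP in the gas phase.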